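Start with what is drawn. `[CH2:10]=[N+:2]=[N-:4]` is diazomethane: a methylene carbon, C10, bonded to the central nitrogen N2, with the terminal nitrogen N4 beyond it. The other molecule, `C=CCN1C(=O)C=CC1=O`, carries two carbon-carbon double bonds in different surroundings. One sits in the five-membered imide ring: in `C=CCN1C(=O)[CH:9]=[CH:1]C1=O` both of its carbons, C9 and C1, are bonded to carbonyl carbons, and the two carbonyl groups meet at the ring nitrogen. The other stands at the end of the allyl group on that nitrogen: in `O=C1C=CC(=O)N1C[CH:5]=[CH2:6]` C5 carries a hydrogen and the methylene link to the nitrogen, while C6 is a terminal methylene. Neither C5 nor C6 is bonded to a carbonyl carbon.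

Diazomethane can add across either double bond, and on the allyl double bond it can lie two ways round. Each time two bonds form, C10 and N4 end up on the two alkene carbons, and a five-membered ring closes. Path 3 takes the ring double bond: C10-C9 and N4-C1 form and C9-C1 drops to a single bond, `[CH2:10]=[N+:2]=[N-:4].C=CCN1C(=O)[CH:9]=[CH:1]C1=O>>C=CCN1C(=O)[C@@H:9]2[CH2:10][N:2]=[N:4][C@@H:1]2C1=O`. Path 1 takes the allyl double bond with C10 going to the terminal carbon: C10-C6 and N4-C5 form and C6-C5 drops to a single bond, `[CH2:10]=[N+:2]=[N-:4].O=C1C=CC(=O)N1C[CH:5]=[CH2:6]>>O=C1C=CC(=O)N1C[C@H:5]1[N:4]=[N:2][CH2:10][CH2:6]1`. Path 2 takes the allyl double bond the other way round: C10-C5 and N4-C6 form and C5-C6 drops to a single bond, `[CH2:10]=[N+:2]=[N-:4].O=C1C=CC(=O)N1C[CH:5]=[CH2:6]>>O=C1C=CC(=O)N1C[C@H:5]1[CH2:10][N:2]=[N:4][CH2:6]1`. On all three paths C10-N2 drops to a single bond. Which of the two double bonds has the lowest barrier? On the allyl double bond, how much does the way round matter? And what sets the saddle points apart?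

On each path the reacting atoms form a ring of five atoms at the transition state. How far have the new bonds come there? Lengths and bond orders answer that, and the bond orders are of Wiberg's kind, in the IAO basis, at B3LYP-D3(BJ)/def2-SVP. The attack on the ring double bond has lengths of 2.17 Å for C10-C9 and 2.39 Å for N4-C1 at the transition state of path 3, and the two forming bonds have made 31% of their change in bond order on average. The attack on the allyl double bond with C10 on C6 has lengths of 2.16 Å for C10-C6 and 2.39 Å for N4-C5 at the transition state of path 1, and the two forming bonds have made 34% of their change in bond order on average. The reverse orientation, with C10 on C5, has lengths of 2.21 Å for C10-C5 and 2.28 Å for N4-C6 at the transition state of path 2, and the two forming bonds have made 34% of their change in bond order on average.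

Now the heights of these three saddle points: energies are given in electronic energy at ωB97M-V/def2-TZVP//B3LYP-D3(BJ)/def2-SVP in the gas phase, unless something else is named, and a barrier is counted from the separated molecules. The calculation sets the paths side by side, in rising order of the barrier in electronic energy above the separated molecules at ωB97M-V/def2-TZVP//B3LYP-D3(BJ)/def2-SVP in the gas phase: path 3, 7.7 kcal/mol; path 1, 13.9 kcal/mol; path 2, 15.0 kcal/mol. Path 3 is favoured over path 1, of the paths computed. Between these two, the barrier in electronic energy above the separated molecules at ωB97M-V/def2-TZVP//B3LYP-D3(BJ)/def2-SVP in the gas phase of path 3 lies 6.2 kcal/mol below that of path 1. Against the reverse orientation on the allyl double bond, the barrier in electronic energy above the separated molecules at ωB97M-V/def2-TZVP//B3LYP-D3(BJ)/def2-SVP in the gas phase of path 3 lies 7.3 kcal/mol below that of path 2.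

What separates the saddle points? Each product holds a five-membered ring with a nitrogen-nitrogen double bond: fused to the imide ring on path 3, and carrying the imide on a methylene arm on paths 1 and 2. How do the three compare in reaction energy? In rising order of the reaction energy in electronic energy between the separate, relaxed molecules of the two sides at ωB97M-V/def2-TZVP//B3LYP-D3(BJ)/def2-SVP in the gas phase: path 2, -41.0 kcal/mol, and path 1, -40.5 kcal/mol, and path 3, -40.3 kcal/mol, about the same. How evenly do the two new bonds come in at each saddle point? In rising order of the synchronicity at the transition state: path 3, 0.80, and path 1, 0.84, about the same; path 2, 0.91. As for the place along the path, the transition state is early in all three paths.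

The functional used for the geometries gives barriers of its own. The ring double bond has a barrier of 4.1 kcal/mol in electronic energy above the separated molecules at B3LYP-D3(BJ)/def2-SVP in the gas phase on path 3. The allyl double bond with C10 on C6 has a barrier of 9.4 kcal/mol in electronic energy above the separated molecules at B3LYP-D3(BJ)/def2-SVP in the gas phase on path 1. With C10 on C5 it has a barrier of 10.4 kcal/mol in electronic energy above the separated molecules at B3LYP-D3(BJ)/def2-SVP in the gas phase on path 2.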